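The forecaster could see the drawn structures and the bonds that change. It could see no number from the calculation, neither an energy nor a distance. The reaction as drawn is `O([C@@]([C@H]1[C@@H]2C=C[C@@H]3[C@H]([C@@H]4C[C@@H](C=C1)[C@H]2[C@@H]43)CCCCCc1ccc(O)cc1)([O-:7])[NH+:9]1CCCC1)CC(F)(F)F.[c:10]1(cccc[nH:1]1)=[O:3]>>[C@@H]12C[C@H]3C=C[C@H]([C@H]4[C@@H]3[C@@H]1[C@H](C=C4)[C@H]2CCCCCc1ccc(cc1)O)[C@@]([N:9]1CCCC1)([OH:7])OCC(F)(F)F.[OH:3][c:10]1cccc[n:1]1`. The change drawn is a proton relay via 2-pyridone that turns a zwitterionic tetrahedral adduct into the neutral form. On the left, N9 carries H9 and a formal positive charge, and O7 on the neighbouring carbon carries a formal negative charge. That same carbon also bears the trifluoroethoxy group. In the pyridone, N1 carries H1 and O3 sits on C10. On the right, the former H1 sits on O7 and the former H9 sits on O3, and both charges are gone. So two bonds form, O7-H1 and H9-O3, and two break, N9-H9 and N1-H1.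

The forecaster reasoned that the separated charges would make the substrate a high-energy species. It reasoned that the oxygen O7 should be strongly basic. The forecaster concluded that neutralising the charges should release considerable energy. It expected the pyridone to bridge O7 and N9 with little reorganisation. It also expected short contacts to O7 and O3 in the reactant, leaving the protons little distance to move. The forecaster therefore expected an early saddle point and an easy climb.

For the shape of the saddle point, the forecaster pictured one concerted but uneven transfer. H1 was expected to move toward O7 first, since the forecaster saw the strongest basicity mismatch there. As H1 left, O3 should become strongly basic and should pull H9 from N9. The forecaster expected N9-H9 to be stretched at the saddle point and mostly intact. It expected O7-H1 to be substantially developed there, with H1 close to the midpoint of its transfer.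

Now for the computed structures. The neural network potential OrbMol v2 provided both geometries and energies. Barriers count from the minimum at the start of the path, in gas-phase electronic energy, where nothing else is named; at the start of the path the molecules form a single complex. For the step as a whole, the calculation gives a -2.6 kcal/mol reaction energy, between the path's two minima, where the products remain together as one complex. How high is the climb from the substrate and the pyridone? This step has a barrier of 4.0 kcal/mol; the blind guess of 2.5 kcal/mol for the barrier turned out 1.5 kcal/mol too low. One initial conformer lies behind the barrier.

Next comes the saddle point itself, bond by bond. The Wiberg bond orders come from GFN2-xTB. On the pyridone side, the calculation returns N1-H1 with a bond order of 0.38 at the transition state, H9-O3 with a bond order of 0.18 and O3-C10 with a bond order of 1.39. On the substrate side, the same structure shows O7-H1 with a bond order of 0.48 and N9-H9 with a bond order of 0.71.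

The distances come next, beginning at the pyridone nitrogen. The reactant has N1-H1 of length 1.05 Å at the reactant end, and the transition state has an N1-H1 separation of 1.33 Å at the transition state. At O3, the transition state has H9-O3 at 1.51 Å at the transition state, and the product has an H9-O3 distance of 1.01 Å at the path's end.

On the substrate, take N9 and its proton. The reactant has an N9-H9 separation of 1.04 Å at the path's start. The transition state has an N9-H9 separation of 1.09 Å at the saddle. The guess of 1.17 Å for N9-H9 proved 0.08 Å too long. Set beside the other bond that breaks, N1-H1 in the transition state, 1.33 Å, is longer than N9-H9, 1.09 Å.

That leaves O7 and the proton it receives. The product has O7-H1 at 0.99 Å at the product end. The transition state has O7-H1 measuring 1.16 Å in the transition state, and the guess of 1.20 Å for O7-H1 came out 0.04 Å too long. The potential was trained to match ωB97M-V in def2-TZVPD. A shift fitted to DFT on like steps lowered the energy of the saddle point by three tenths of a kcal/mol.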